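`COc1ccccc1[C:8]1=[C:7](C)[CH2:4][S@@:9](=O)[O:3][CH2:5]1`

Notes to self: one saddle point, several numbers called "the barrier". The ring as drawn has six atoms: C8, C7, C4, S9, O3 and C5. C8 carries a phenyl ring with a methoxy group on it, C7 carries a methyl group, and the two share the ring's double bond. C4 and C5 are methylene groups, C4 bonded to S9 and C5 bonded to O3, and S9 holds a further oxygen as well. The step as drawn: `COc1ccccc1[C:8]1=[C:7](C)[CH2:4][S@@:9](=O)[O:3][CH2:5]1>>COc1ccccc1[C:8]([C:7](C)=[CH2:4])=[CH2:5].O=[S:9]=[O:3]`. Two bonds break, C4-S9 and C5-O3. C4-C7 rises to a double bond. C8-C5 rises to a double bond. C7-C8 drops to a single bond. O3-S9 rises to a double bond. The step drawn here, read from left to right, is a retro-hetero-Diels-Alder loss of sulfur dioxide from a sultine to a diene. At the transition state the reacting atoms form a ring of six atoms, and the shape is exo.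

So what are the open questions? How high is the barrier? Which number do I mean when I say that? How far does it move from one kind of energy to the next, and where does the count start?

The convention for these notes: energies are given in electronic energy at ωB97M-V/def2-TZVP//B3LYP-D3(BJ)/def2-SVP in the gas phase, unless something else is named, and a barrier is counted from the reactant at its lowest located minimum. The baseline for this step is a barrier in electronic energy above the reactant at its lowest located minimum at ωB97M-V/def2-TZVP//B3LYP-D3(BJ)/def2-SVP in the gas phase that comes to 26.6 kcal/mol.

Now the kinds of energy, one at a time, beginning with zero-point energy. Here the calculation gives a barrier in electronic energy with zero-point energy above the reactant at its lowest located minimum at ωB97M-V/def2-TZVP//B3LYP-D3(BJ)/def2-SVP in the gas phase that comes to 24.7 kcal/mol.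

The enthalpy of activation is the difference in enthalpy between the saddle point and the reactant. For this step the computed value is a barrier in enthalpy above the reactant at its lowest located minimum at ωB97M-V/def2-TZVP//B3LYP-D3(BJ)/def2-SVP in the gas phase that comes to 24.9 kcal/mol. Going from electronic energy to enthalpy at B3LYP-D3(BJ)/def2-SVP in the gas phase lowers the barrier, counted from the reactant at its lowest located minimum, by 1.7 kcal/mol.

Then free energy, where the step has a barrier in free energy (harmonic, 1 atm) above the reactant at its lowest located minimum at ωB97M-V/def2-TZVP//B3LYP-D3(BJ)/def2-SVP in the gas phase that comes to 24.7 kcal/mol. What about the treatment of the low modes? That version comes out as a barrier in free energy (low modes after Grimme, 1 atm) above the reactant at its lowest located minimum at ωB97M-V/def2-TZVP//B3LYP-D3(BJ)/def2-SVP in the gas phase that comes to 24.6 kcal/mol. Going from electronic energy to free energy (low modes after Grimme, 1 atm) at B3LYP-D3(BJ)/def2-SVP in the gas phase lowers the barrier, counted from the reactant at its lowest located minimum, by 2.0 kcal/mol.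

What does the standard state do? The harmonic treatment has a barrier in free energy (harmonic, 1 M) above the reactant at its lowest located minimum at ωB97M-V/def2-TZVP//B3LYP-D3(BJ)/def2-SVP in the gas phase that comes to 24.7 kcal/mol. The low-mode treatment has a barrier in free energy (low modes after Grimme, 1 M) above the reactant at its lowest located minimum at ωB97M-V/def2-TZVP//B3LYP-D3(BJ)/def2-SVP in the gas phase that comes to 24.6 kcal/mol.

From where is all this counted? The minimum at the reactant end of the path is a starting point of its own, and from it the calculation finds a barrier in electronic energy above the minimum at the reactant end of the path at ωB97M-V/def2-TZVP//B3LYP-D3(BJ)/def2-SVP in the gas phase that comes to 24.1 kcal/mol.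

Where does the step lead?

The path has a 6.8 kcal/mol reaction energy in electronic energy between the minima at the two ends of the path at B3LYP-D3(BJ)/def2-SVP in the gas phase.

The step has a 4.3 kcal/mol reaction energy in electronic energy between the minima at the two ends of the path at ωB97M-V/def2-TZVP//B3LYP-D3(BJ)/def2-SVP in the gas phase.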